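Two rival paths leave the same six-membered ring, `O=[S@:7]1[CH2:4][C:5](c2ccc(F)cc2)=[CH:9][CH2:2][O:1]1`, and arrive at the same pair of molecules; they go by the names exo and endo. The endo path is drawn from `O=[S@@:7]1[CH2:4][C:5](c2ccc(F)cc2)=[CH:9][CH2:2][O:1]1`, with the same connectivity and labels and the opposite sense at the sulfur stereocentre, S7. The two drawings are mirror images, and either enantiomer can take either path. Reading round the ring from sulfur, S7 carries a doubly bonded oxygen outside the ring and is joined to C4 and to O1. C4 is a methylene carbon attached to C5, C5 bears the para-fluorophenyl group and is double-bonded to C9, and C9 is attached to C2, another methylene carbon, which is joined to O1 and closes the ring.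

The bond changes, written here for the exo path, are those of `O=[S@:7]1[CH2:4][C:5](c2ccc(F)cc2)=[CH:9][CH2:2][O:1]1>>O=[S:7]=[O:1].Fc1ccc([C:5](=[CH2:4])[CH:9]=[CH2:2])cc1`. Two ring bonds break, C4-S7 and C2-O1, and the ring opens into two molecules: sulfur dioxide, `O=[S:7]=[O:1]`, and the diene `[CH2:2]=[CH:9][C:5](=[CH2:4])c1ccc(F)cc1`. S7 and O1 end up in sulfur dioxide, and C4, C5, C9 and C2 end up in the diene, with C4 and C2 as its terminal methylene carbons. The aryl ring and its fluorine appear unchanged on the product side. For what comes below, the bond orders are of Wiberg's kind, in the IAO basis and the charges are IAO charges, at B3LYP-D3(BJ)/def2-SVP. On the drawn product side C4-C5 rises to a double bond, C9-C2 rises to a double bond, O1-S7 rises to a double bond, and C5-C9 drops to a single bond. The drawn bond changes are identical on both paths, and what tells the paths apart is the shape of the transition state, exo or endo.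

Three questions stand open. How long are C4-S7 and C2-O1 at each transition state? How high is each barrier? And what, at the transition states, differs between the paths?

Each path passes through a transition state in which the reacting atoms form a ring of six atoms, named exo on one path and endo on the other. The exo saddle point shows C4-S7 at 2.25 Å and C2-O1 at 2.01 Å at the exo transition state. On the endo path the optimised structure has C4-S7 at 2.20 Å and C2-O1 at 2.02 Å at the endo transition state. As for the position of each saddle point along its path, the transition state is central in both paths.

The energies come next, beginning with the two sides of the reaction. Unless something else is named, an energy here is an electronic energy at ωB97M-V/def2-TZVP on geometries from B3LYP-D3(BJ)/def2-SVP in the gas phase, and a barrier is counted from the reactant at its lowest located minimum. Do the two paths differ in reaction energy? In the calculation, the reaction energy in electronic energy between the separate, relaxed molecules of the two sides at ωB97M-V/def2-TZVP//B3LYP-D3(BJ)/def2-SVP in the gas phase on the exo path, 9.8 kcal/mol, and that on the endo path, 9.8 kcal/mol, are about the same.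

The barriers are the next question: how high does each path go before the ring has come apart? As computed, from the exo path to the endo path the barrier in electronic energy above the reactant at its lowest located minimum at ωB97M-V/def2-TZVP//B3LYP-D3(BJ)/def2-SVP in the gas phase goes down by 2.3 kcal/mol, from 25.2 kcal/mol to 22.9 kcal/mol. Setting the two paths against each other, the endo path is favoured over the exo path, of the paths computed.

What sets the two transition states apart? The distance to look at next is the carbon-sulfur bond. C4-S7 at the endo transition state, 2.20 Å, is shorter than that bond at the exo transition state, 2.25 Å. The other quantities at the saddle points come next: the remaining breaking bond and the charges on the atoms that carry the breaking bonds. The two paths are about the same in the C2-O1 distance, the charge on C4, the charge on C2, the charge on O1 and the charge on S7, all at the transition state. A second pair of barriers stands beside those above, and the barrier in electronic energy above the reactant at its lowest located minimum at B3LYP-D3(BJ)/def2-SVP in the gas phase on the endo path, 18.8 kcal/mol, is lower than that on the exo path, 20.8 kcal/mol.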